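Bonds to make and break in `C=[C:3]([O:4]C)[C:5](O)=[C:7](O)O>>C=[C:3]=[C:5](O)[C:7](O)(O)[O:4]C`: C7-O4 has to be made, C3-O4 has to be broken.

What changes in this step is this: a carbon-oxygen bond forms, a carbon-oxygen bond breaks, a carbon-carbon single bond becomes a double bond and a carbon-carbon double bond becomes a single bond; the class of this step holds steps that start from one molecule, taken from two public data sets and computed anew, that share one pattern of such changes with it. In the steps of one class the same bonds change and the same ones share an atom; the members have at most 10 non-hydrogen atoms.

The reactant is a chain of four carbons with two double bonds: a terminal methylene carbon is joined to C3 by one, C5 is joined to C7 by the other, and C5-C3 is drawn single between them. C3 carries a methoxy group through O4, whose other neighbour is a methyl group. C5 carries one hydroxyl group and C7 carries two. None of C3, C5 and C7 bears a hydrogen. O4 is the atom that moves: it leaves C3 and lands on C7, across C5. The carbon chain takes up the change in its bonds: C7-C5 drops to a single bond and C5-C3 rises to a double bond. At the saddle point the reacting atoms C3, C5, C7 and O4 form a ring of four atoms. New in the product is an allene unit: C3 now stands between two double bonds, one to the methylene carbon and one to C5, and bears no oxygen. C7 is now a saturated carbon with three oxygens on it, the two hydroxyl groups and O4, and C5 as its fourth neighbour.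

Counted from the minimum at the reactant end of the path: electronic energies, gas phase, geometries from B3LYP-D3(BJ)/def2-SVP throughout. From B3LYP/def2-SVP to B3LYP-D3(BJ)/def2-SVP this step's barrier goes from 69.1 kcal/mol to 68.4 kcal/mol: by -0.7 kcal/mol. That move has a median of -0.4 kcal/mol in its class (302 steps computed alike) and runs from -1.1 kcal/mol to +0.2 kcal/mol in eight of ten: this step lies inside that span. In the median the class hardly moves, by -0.4 kcal/mol: what matters is the allowance; for a next step of this class computed alike, add the class's median to its barrier at B3LYP/def2-SVP and allow 0.7 kcal/mol either way for the barrier at B3LYP-D3(BJ)/def2-SVP: of the steps counted, eight of ten or more bear that out. If nothing is added, this step's barrier at B3LYP/def2-SVP is 0.7 kcal/mol off the one at B3LYP-D3(BJ)/def2-SVP; adding the median gives 68.7 kcal/mol and leaves 0.3 kcal/mol: within the allowance. This step is one of the 302 steps counted.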